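The bonds to be made and broken are read from the atom labels of `COc1ccccc1[C:6]1=[CH:3][C@@H:4](C)[N:1]=[N:5][CH2:8]1>>COc1ccccc1[C:6](/[CH:3]=[CH:4]/C)=[CH2:8].[N:1]#[N:5]`. As drawn, from left to right, this step is a retro-Diels-Alder loss of dinitrogen from a 3,6-dihydropyridazine to a diene. Two bonds break, C4-N1 and C8-N5; the diene holds no bond between atoms that are unbonded in the reactant. The reactant is a six-membered ring of C6, C3, C4, N1, N5 and C8, with one double bond between N1 and N5 and another between C6 and C3. Neither nitrogen carries hydrogen: N1 is bonded to C4, and N5 to C8. C4 is a stereocentre and bears a methyl group and one hydrogen. C8 is a methylene carbon, and C3 carries one hydrogen. C6 carries no hydrogen; its substituent is a phenyl ring with a methoxy group ortho to the bond to C6. Loss of the two breaking bonds releases N1 and N5 as dinitrogen, in which N5-N1 rises to a triple bond. The remaining carbons form an open chain, in which C4-C3 rises to a double bond, C6-C8 rises to a double bond, and C3-C6 drops to a single bond. This chain runs from the methylene end C8 through C6 and C3 to C4, and then to the methyl group. In the diene, C4 is an alkene carbon with one hydrogen, and the C4-C3 double bond is drawn trans, with the methyl group opposite C6. The methoxyphenyl group stands on C6, an inner carbon of the diene. Nothing was optimised in a solvent model: the gas-phase geometries are kept, and the energy in such a model is computed on them as they are; each barrier stands above the reactant at its lowest located minimum; barriers are told in electronic energy, at B3LYP-D3(BJ)/def2-SVP. This step's barrier is 12.3 kcal/mol in a conductor-like polarizable continuum model of acetonitrile and 12.9 kcal/mol in the SMD (solvation model based on density) continuum model of acetonitrile; that makes a shift of +0.6 kcal/mol. Across the 345 steps counted in this class, eight of ten shifts lie from +0.5 kcal/mol to +0.9 kcal/mol, around a median of +0.7 kcal/mol; this step belongs to those counted and lies within that span. As for a further step of this class, its barrier in the conductor-like model of acetonitrile plus 0.7 kcal/mol stands for the one in the SMD model of acetonitrile, plus or minus 0.2 kcal/mol, the farthest that the span runs from its median; the margin is as wide as the shift scatters in the class and says nothing of a model's accuracy. Carried out on this step, the rule gives 12.3 kcal/mol plus 0.7 kcal/mol, that is 13.0 kcal/mol; the barrier computed in the SMD model of acetonitrile is 12.9 kcal/mol, so that 0.1 kcal/mol lies between the two, inside the margin; without the 0.7 kcal/mol of the rule the gap is 0.6 kcal/mol.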